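What sits on and next to the reacting atoms of `C/[CH:7]=[C:1](\N)[C:3](C)(O)[OH:2]`? C3 carries two hydroxyl groups and a methyl group, and its fourth bond goes to C1. C1 bears an amino group and a double bond to C7, and C7 bears a methyl group and one hydrogen. The second drawing of this reactant, `C/C=C(\N)[C:3](O)([OH:4])[CH3:5]`, carries other labels: the methyl carbon on C3 is C5, and one hydroxyl group is O4 with its hydrogen H4.

Which bonds change in each channel? Channel 1 is drawn as `C/C=C(\N)[C:3](O)([OH:4])[CH3:5]>>C/C=C(\N)[C:3](O)=[O:4].[CH4:5]`. C5-H4 forms, O4-H4 breaks and C3-C5 breaks. C3-O4 rises to a double bond. The product side is two molecules, `C/C=C(\N)C(=O)O` and `C`.

Channel 2 is drawn as `C/[CH:7]=[C:1](\N)[C:3](C)(O)[OH:2]>>C[CH:7]([OH:2])/[C:1](N)=[C:3](/C)O`. C7-O2 forms and C3-O2 breaks. C7-C1 drops to a single bond, and C1-C3 rises to a double bond. The product side is one molecule, `C/[C:3](O)=[C:1](\N)[CH:7](C)[OH:2]`. In the product O2 sits on C7, and C3 carries one hydroxyl group and its methyl group. In each channel the reacting atoms form a ring of four atoms at the transition state. The bond lost at C3 is what differs: C3-C5 in channel 1, C3-O2 in channel 2.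

What might one expect from the structures alone? The forecaster reasoned that handing a hydrogen from oxygen to an unactivated methyl carbon through a four-membered ring would be among the least favourable arrangements open to a transition state. The forecaster thought that the carbon-carbon bond to be broken would be strong and unpolarised. The forecaster judged that the pull of forming the products would do little to help. The forecaster reasoned that the hydroxyl group left on C3 and the amino group on C1 would help push O2 towards C7 in channel 2, but was probably mistaken about the amino group, which sits on the middle carbon of the allyl unit and cannot expel O2 by resonance. The forecaster expected that channel 2 would have the lower barrier. It also guessed how wide the gap would be.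

The energies are the RGD1 data set's own, at B3LYP-D3/TZVP; the set assigned each saddle point to its reaction with a trained classifier and reports no path followed from any of them at a DFT level; bond orders and charges are ours, at B3LYP-D3(BJ)/def2-SVP on the data set's geometries. The level is B3LYP-D3/TZVP in the gas phase and the energies are given in electronic energy, unless something else is named; a barrier is counted from the reactant as the data set optimised it on its own. The blind forecast that channel 2 would have the lower barrier holds: the barrier in electronic energy at B3LYP-D3/TZVP in the gas phase (above the reactant as the data set optimised it on its own) on channel 1, 74.9 kcal/mol, is higher than that on channel 2, 65.6 kcal/mol. On the width of that gap, the blind forecast of 30.0 kcal/mol for the gap by which channel 2 would lie below the other, both barriers taken in electronic energy at B3LYP-D3/TZVP in the gas phase (above the reactant as the data set optimised it on its own), came out 20.7 kcal/mol too large.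

What do the two saddle points look like, and how far has each changing bond come? The bond orders are of Wiberg's kind, in the IAO basis and the charges are IAO charges, at B3LYP-D3(BJ)/def2-SVP on the data set's geometries. The optimised geometry shows lengths of 1.50 Å for C5-H4 and 1.20 Å for O4-H4 and 2.20 Å for C3-C5 at the transition state of channel 1. On the methyl carbon C5, with one bond forming and one breaking, at the transition state of channel 1, C5-H4 is less advanced than C3-C5.

The same question goes to channel 2, where O2 is the atom shared by both changing bonds. Its geometry shows lengths of 2.29 Å for C7-O2 and 2.38 Å for C3-O2 at the transition state of channel 2. Around O2, at the transition state of channel 2, C7-O2 is less advanced than C3-O2. Does either saddle point stand close to one side of its reaction? The transition state is central in both channels.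

And how do the two sides of each reaction compare? The reaction energy in electronic energy at B3LYP-D3/TZVP in the gas phase (between the molecules of the two sides, each as the data set optimised it on its own) on channel 1, -10.6 kcal/mol, is lower than that on channel 2, 9.0 kcal/mol.

What can be said of the outcome from two barriers? The barrier in electronic energy at B3LYP-D3/TZVP in the gas phase (above the reactant as the data set optimised it on its own) of channel 2 lies 9.3 kcal/mol below that of channel 1. No winner is named among these channels: the data set holds further channels from this reactant that are not told here.

Where do the two saddle points differ in charge? The charge on C3 at the transition state of channel 1, 0.54 e, is more positive than that at the transition state of channel 2, 0.33 e. Does the charge on C3 go along with the barrier in this pair? In this pair the lower barrier in electronic energy at B3LYP-D3/TZVP in the gas phase goes with the less positive charge on C3 at the transition state.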